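`CC[C:9](=[O:1])[C:8](C(F)(F)F)([O-:5])[C:6](F)(F)F`

Reading the drawing from left to right, the carbonyl carbon C9 bears an ethyl group and the oxygen O1. Its neighbour C8 is the carbinol carbon: it bears the negatively charged oxygen O5 and two trifluoromethyl groups, and the carbon of one of these groups is C6. The reaction as drawn is `CC[C:9](=[O:1])[C:8](C(F)(F)F)([O-:5])[C:6](F)(F)F>>CC[C@@:9]([O-:1])([C:8](C(F)(F)F)=[O:5])[C:6](F)(F)F`. As drawn, from left to right, this step is an alpha-ketol rearrangement of an alkoxide, a carbon group passing from the carbinol carbon to the carbonyl carbon. On the other side of the arrow, the trifluoromethyl group of C6 stands on C9, beside the ethyl group, and the negative charge stands on O1, while C8 keeps the remaining trifluoromethyl group and is a carbonyl carbon bearing O5.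

Two bonds are drawn as forming or breaking at C6: C6-C9 forms and C8-C6 breaks. At the oxygens, O5-C8 rises to a double bond and C9-O1 drops to a single bond.

Following this step along its path takes one convention for energies and one for bonds. Unless something else is named, barriers are counted from the minimum at the reactant end of the path and given in electronic energy, in a conductor-like polarizable continuum model of water, at B3LYP-D3(BJ)/ma-def2-SVP (with p functions on hydrogen); the geometries were optimised in that medium too. Bond orders are Wiberg bond orders in the IAO basis. The path has a single stage.

C6 has to exchange one carbon neighbour for another, and the timing of that exchange is open. Do the two bonds change together or one after the other? Along the path C6-C9 lags behind C8-C6. By what place on the path has each of them made half of its change? C8-C6 has made half of its change by 32% of the stretch of the path in which the bonds change, and C6-C9 has made half of its change by 75% of that stretch.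

Look now at C6 and its distances to C8 and C9: once 49% of the stretch of the path in which the bonds change lies behind, the electronic energy at B3LYP-D3(BJ)/ma-def2-SVP (with p functions on hydrogen) in a conductor-like polarizable continuum model of water has come to 24.7 kcal/mol above the minimum at the reactant end of the path; C6-C9 measures 2.38 Å (bond order 0.16), C8-C6 measures 2.32 Å (0.26).

Where does the transition state lie? The transition state lies at 65% of the stretch of the path in which the bonds change. How high does the energy stand there? The climb to it comes to a 26.2 kcal/mol barrier in electronic energy above the minimum at the reactant end of the path at B3LYP-D3(BJ)/ma-def2-SVP (with p functions on hydrogen) in a conductor-like polarizable continuum model of water. Beside this value stands a 31.0 kcal/mol barrier in electronic energy above the minimum at the reactant end of the path at ωB97M-V/def2-TZVP//B3LYP-D3(BJ)/ma-def2-SVP (with p functions on hydrogen) in a conductor-like polarizable continuum model of water. Is this transition state early or late, counted by the bonds? Early or late is judged here by the bond orders: on average the two forming and breaking bonds have come 60% of their way at the transition state (early under 40%, late over 60%), which makes it central; the place on the way, in per cent of the stretch, is a second measure. And which of C8-C6 and C6-C9 has moved further by then? At the transition state, C8-C6 is further along than C6-C9.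

The bond to look at next is C6-C9. Once 99% of the stretch of the path in which the bonds change lies behind, the electronic energy at B3LYP-D3(BJ)/ma-def2-SVP (with p functions on hydrogen) in a conductor-like polarizable continuum model of water has come to 16.5 kcal/mol above the minimum at the reactant end of the path; C6-C9 measures 1.68 Å (bond order 0.79), C8-C6 measures 2.46 Å (0.01). At 99% of that stretch the path is not yet at its end: the energy there lies 5.6 kcal/mol above the minimum at the product end of the path. The calculation gives a reaction energy of 10.9 kcal/mol in electronic energy between the minima at the two ends of the path at B3LYP-D3(BJ)/ma-def2-SVP (with p functions on hydrogen) in a conductor-like polarizable continuum model of water.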